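Bonds to make and break in `C#[C:2][C:7](O)(C=C)[C-:3]=[NH2+:1]>>C#[C:2]/[C:3]([NH2:1])=[C:7](\O)C=C`: C3-C2 forms and C7-C2 breaks. This step is classed by the bonds that change in it: a carbon-carbon bond forms, a carbon-carbon bond breaks, a carbon-carbon single bond becomes a double bond and a carbon-nitrogen double bond becomes a single bond; the other members are steps that start from one molecule, taken from a public data set and computed anew, that share this pattern. Membership goes by the changing bonds and by which of them share an atom, not by what else the molecule bears; the largest member has 10 non-hydrogen atoms. Note to self, start with what the reactant is: one neutral molecule built around two neighbouring carbons, C7 and C3. C7 is a saturated carbon with four groups on it: a hydroxyl group, a vinyl group, an ethynyl group attached through its inner carbon C2, and C3. C3 has two neighbours, C7 and N1, and carries no hydrogen. It holds a formal negative charge and is double-bonded to N1, which holds a formal positive charge and two hydrogens. C2 belongs to the ethynyl group, so that group changes its point of attachment from C7 to C3. At the saddle point C2, C3 and C7 form a ring of three atoms, with N1 outside it. C7-C3 rises to a double bond and C3-N1 drops to a single bond, and the two formal charges are gone. The product `C#[C:2]/[C:3]([NH2:1])=[C:7](\O)C=C` has C3 bearing the ethynyl group and an amino group, and C7 bearing the hydroxyl and vinyl groups, on either end of the new double bond. On geometries from B3LYP-D3(BJ)/def2-SVP throughout: electronic energies in the gas phase, with barriers from the minimum at the reactant end of the path. The barrier of this step: 25.6 kcal/mol at B3LYP/def2-SVP; 26.1 kcal/mol at B3LYP-D3(BJ)/def2-SVP; the move, +0.5 kcal/mol. The class's own record, 137 steps computed alike: a median move of +0.2 kcal/mol, eight of ten from -0.4 kcal/mol to +0.6 kcal/mol: this step lies inside that span. In the median the class hardly moves, by +0.2 kcal/mol: what matters is the allowance; for a next step of this class computed alike, add the class's median to its barrier at B3LYP/def2-SVP and allow 0.6 kcal/mol either way for the barrier at B3LYP-D3(BJ)/def2-SVP: in the class itself that held for eight of ten or more of the steps. If nothing is added, this step's barrier at B3LYP/def2-SVP is 0.5 kcal/mol off the one at B3LYP-D3(BJ)/def2-SVP; the class's median added gives a sum of 25.8 kcal/mol, 0.3 kcal/mol away: within the allowance. This step is itself among the 137 steps counted.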